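How high is the barrier for joining these two molecules, and how much does that number depend on the level of theory I pick?

Start with the bonds. In `C[CH:8]=[C:6]=O.c1csc([CH:2]=[O:3])c1>>C[C@@H:8]1[C:6](=O)[O:3][C@@H:2]1c1cccs1`, C8-C2 forms and C6-O3 forms. C8-C6 drops to a single bond, and C2-O3 drops to a single bond.

Now look at the partners. In `C[CH:8]=[C:6]=O`, C8 and C6 are joined by a double bond, and C6 carries a second double bond to its own oxygen. In `c1csc([CH:2]=[O:3])c1`, C2 and O3 make up the carbonyl group, and C2 bears the five-membered sulfur ring. Then read round the ring of the product `C[C@@H:8]1[C:6](=O)[O:3][C@@H:2]1c1cccs1`: C8, C6, O3, C2 and back to C8, four atoms in all. A methyl group stands on C8, the sulfur ring stands on C2, and C6 keeps its other oxygen as a carbonyl group.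

The saddle point and the minima on both sides were optimised at B3LYP-D3(BJ)/def2-SVP. Every other level here is a single point on those geometries. That leaves three questions. What does going to each other level do to the barrier? What do the barriers themselves come to? And what does each level give for the reaction energy?

Some bookkeeping comes before any number: unless something else is named, an energy here is an electronic energy at B3LYP-D3(BJ)/def2-SVP in the gas phase, and a barrier is counted from the separated molecules.

Our first stop changes the basis set alone. Set against B3LYP-D3(BJ)/def2-SVP, B3LYP-D3(BJ)/6-31G(d)//B3LYP-D3(BJ)/def2-SVP moves the barrier, counted from the separated molecules, by 0.4 kcal/mol, which counts as about the same, both in electronic energy in the gas phase. The next stop keeps that basis set and brings in a new functional. Set against B3LYP-D3(BJ)/def2-SVP, M06-2X/6-31G(d)//B3LYP-D3(BJ)/def2-SVP raises the barrier, counted from the separated molecules, by 4.5 kcal/mol, both in electronic energy in the gas phase. The third stop changes both the functional and the basis set. Set against B3LYP-D3(BJ)/def2-SVP, PBE0-D3(BJ)/def2-TZVP//B3LYP-D3(BJ)/def2-SVP moves the barrier, counted from the separated molecules, by 0.8 kcal/mol, which counts as about the same, both in electronic energy in the gas phase. Two stops remain, and their names differ from each other in the basis set alone. The first of them comes here: set against B3LYP-D3(BJ)/def2-SVP, ωB97X-D/def2-SVP//B3LYP-D3(BJ)/def2-SVP raises the barrier, counted from the separated molecules, by 5.6 kcal/mol, both in electronic energy in the gas phase. And for the second, set against B3LYP-D3(BJ)/def2-SVP, ωB97X-D/def2-TZVP//B3LYP-D3(BJ)/def2-SVP raises the barrier, counted from the separated molecules, by 8.8 kcal/mol, both in electronic energy in the gas phase.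

Now for the barriers themselves, taken in the same order and opening with the geometry's own level: in the calculation, with the saddle point and the minima on both sides kept as optimised at B3LYP-D3(BJ)/def2-SVP, the barrier in electronic energy above the separated molecules in the gas phase comes to 17.7 kcal/mol at B3LYP-D3(BJ)/def2-SVP, 17.4 kcal/mol at B3LYP-D3(BJ)/6-31G(d), 22.2 kcal/mol at M06-2X/6-31G(d), 18.6 kcal/mol at PBE0-D3(BJ)/def2-TZVP, 23.4 kcal/mol at ωB97X-D/def2-SVP and 26.6 kcal/mol at ωB97X-D/def2-TZVP.

Last comes the other end of the step, the product set against the two separate reactants. We keep the same order of levels. The step carries a reaction energy of -28.3 kcal/mol in electronic energy between the separate, relaxed molecules of the two sides at B3LYP-D3(BJ)/def2-SVP in the gas phase. Next stands a reaction energy of -28.5 kcal/mol in electronic energy between the separate, relaxed molecules of the two sides at B3LYP-D3(BJ)/6-31G(d)//B3LYP-D3(BJ)/def2-SVP in the gas phase. Then comes a reaction energy of -33.6 kcal/mol in electronic energy between the separate, relaxed molecules of the two sides at M06-2X/6-31G(d)//B3LYP-D3(BJ)/def2-SVP in the gas phase. The third stop brings a reaction energy of -31.9 kcal/mol in electronic energy between the separate, relaxed molecules of the two sides at PBE0-D3(BJ)/def2-TZVP//B3LYP-D3(BJ)/def2-SVP in the gas phase. After it stands a reaction energy of -34.6 kcal/mol in electronic energy between the separate, relaxed molecules of the two sides at ωB97X-D/def2-SVP//B3LYP-D3(BJ)/def2-SVP in the gas phase. The final stop brings a reaction energy of -28.9 kcal/mol in electronic energy between the separate, relaxed molecules of the two sides at ωB97X-D/def2-TZVP//B3LYP-D3(BJ)/def2-SVP in the gas phase.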